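Look first at what sits on the reacting atoms, and take the left partner, `CCC(=O)[N-:9][N+:4](C)=[CH2:6]`. N9 carries the negative charge and an acyl group. N4 carries the positive charge and a methyl group, and it is double-bonded to the methylene end, C6. Now the right partner, the alkyne `C[C:2]#[C:1]C=O`: C2 bears a methyl group and C1 bears a formyl group.

Here is the step as drawn: `CCC(=O)[N-:9][N+:4](C)=[CH2:6].C[C:2]#[C:1]C=O>>CCC(=O)[N:9]1[N:4](C)[CH2:6][C:2](C)=[C:1]1C=O`.

As drawn, from left to right, this step is a 1,3-dipolar cycloaddition of an azomethine imine to an alkyne.

Two bonds form, C6-C2 and N9-C1. The product holds a five-membered ring.

What barrier would you expect from the structures alone? The forecaster reasoned that the formyl group on C1 would activate the alkyne. It reasoned that the methyl group on C2 would add a small cost. The forecaster judged that the acyl group on N9 would deactivate the dipole somewhat.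

And the energy of the whole step? The forecaster argued that two new single bonds in place of pi bonds would make the step strongly exothermic. It expected the lost delocalization into the acyl group to offset some of that.

Let us turn to the calculation, and first fix the convention. Unless something else is named, barriers are counted from the separated molecules and given in electronic energy, in the gas phase, at ωB97M-V/def2-TZVP//B3LYP-D3(BJ)/def2-SVP.

Start from the bare electronic energy: the calculation gives a barrier of 11.5 kcal/mol at ωB97M-V/def2-TZVP//B3LYP-D3(BJ)/def2-SVP in the gas phase, in electronic energy, above the separated molecules. The blind forecast of 14.0 kcal/mol for the barrier in electronic energy above the separated molecules at ωB97M-V/def2-TZVP//B3LYP-D3(BJ)/def2-SVP in the gas phase lies 2.5 kcal/mol over the calculated value.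

But is that the only number you could quote for this saddle point? Walk along the kinds of energy. Next comes a barrier of 13.0 kcal/mol at ωB97M-V/def2-TZVP//B3LYP-D3(BJ)/def2-SVP in the gas phase, in electronic energy with zero-point energy, above the separated molecules. One step on, you meet a barrier of 12.3 kcal/mol at ωB97M-V/def2-TZVP//B3LYP-D3(BJ)/def2-SVP in the gas phase, in enthalpy, above the separated molecules.

The next kind is the one that enters a rate: the height of the saddle point once the heat and entropy terms at a given temperature are included.

What does this kind of energy give here? You find a barrier of 27.1 kcal/mol at ωB97M-V/def2-TZVP//B3LYP-D3(BJ)/def2-SVP in the gas phase, in free energy (harmonic, 1 atm), above the separated molecules. Change the treatment of the low modes and you have a barrier of 26.9 kcal/mol at ωB97M-V/def2-TZVP//B3LYP-D3(BJ)/def2-SVP in the gas phase, in free energy (low modes after Grimme, 1 atm), above the separated molecules. Change the standard state instead and you read a barrier of 25.3 kcal/mol at ωB97M-V/def2-TZVP//B3LYP-D3(BJ)/def2-SVP in the gas phase, in free energy (harmonic, 1 M), above the separated molecules. Make both changes and you arrive at a barrier of 25.0 kcal/mol at ωB97M-V/def2-TZVP//B3LYP-D3(BJ)/def2-SVP in the gas phase, in free energy (low modes after Grimme, 1 M), above the separated molecules.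

From where do you count? The two partners also form a complex, and that is a starting point of its own. Counting from there, you get a barrier of 14.0 kcal/mol at ωB97M-V/def2-TZVP//B3LYP-D3(BJ)/def2-SVP in the gas phase, in electronic energy, above the complex of the two partners. On the same zero, the free energy shows a barrier of 16.9 kcal/mol at ωB97M-V/def2-TZVP//B3LYP-D3(BJ)/def2-SVP in the gas phase, in free energy (harmonic, 1 M), above the complex of the two partners.

Where does the step lead? The geometry method gives a -55.0 kcal/mol reaction energy at B3LYP-D3(BJ)/def2-SVP in the gas phase, in electronic energy, between the minima at the two ends of the path. The step shows a -56.5 kcal/mol reaction energy at ωB97M-V/def2-TZVP//B3LYP-D3(BJ)/def2-SVP in the gas phase, in electronic energy, between the minima at the two ends of the path. The two sides show a -64.9 kcal/mol reaction energy at ωB97M-V/def2-TZVP//B3LYP-D3(BJ)/def2-SVP in the gas phase, in electronic energy, between the separate, relaxed molecules of the two sides. The blind forecast of -46.0 kcal/mol for the reaction energy in electronic energy between the separate, relaxed molecules of the two sides at ωB97M-V/def2-TZVP//B3LYP-D3(BJ)/def2-SVP in the gas phase lies 18.9 kcal/mol over the calculated value.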